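Let us put the two reactions side by side on the board and read only what is drawn. The hydroxydiazenyl (cis) member is `[H][H].N=[C:3]=[N:1]/N=N\O>>[H]/N=[CH:3]/[NH:1]/N=N\O`, and the 3-methylbut-2-en-2-yl member is `CC(C)=C(C)[N:1]=[C:3]=N.[H][H]>>[H]/N=[CH:3]/[NH:1]C(C)=C(C)C`. In both, dihydrogen meets a chain of nitrogen, carbon and nitrogen with two cumulated double bonds. C3-Ha forms, N1-Hb forms and Hb-Ha breaks, and the reacting atoms form a ring of four atoms at the transition state. The far nitrogen carries a hydrogen in both members. The one thing that we change is the group on N1, an atom that itself takes up a hydrogen. In one member N1 is bonded to a nitrogen of a nitrogen-nitrogen double bond that bears a hydroxyl group. In the other, N1 is bonded to a carbon of a carbon-carbon double bond that bears three methyl groups.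

What would we say from the drawings alone? The forecaster pictured a polarised dihydrogen, in which Hb would go to the lone pair of N1 as a proton-like atom and Ha would go to C3 as a hydride-like atom. The forecaster reasoned that the barrier would depend above all on how available that lone pair is. The forecaster thought the alkenyl group would feed electron density toward N1, and it thought the methyl groups would add to that. The forecaster argued that the diazenyl group would pull density away from N1 and would leave it a poorer base. Any help that this pull gives at C3 was thought to be too slight to compensate. The forecaster therefore expected the alkenyl member to have the lower barrier, by a gap of a few energy units.

Before we write any energy on the board, the convention: energies are given in electronic energy at B3LYP-D3/TZVP in the gas phase, unless something else is named, and a barrier is counted from the separate reactants, each as the data set optimised it on its own. The energies are the RGD1 data set's own, at B3LYP-D3/TZVP; the set assigned each saddle point to its reaction with a trained classifier and reports no path followed from any of them at a DFT level; bond orders and charges are ours, at B3LYP-D3(BJ)/def2-SVP on the data set's geometries. On which member lies below: the blind forecast that the 3-methylbut-2-en-2-yl member would have the lower barrier does not hold: the barrier in electronic energy at B3LYP-D3/TZVP in the gas phase (above the separate reactants, each as the data set optimised it on its own) for the 3-methylbut-2-en-2-yl member, 65.7 kcal/mol, is higher than that for the hydroxydiazenyl (cis) member, 60.5 kcal/mol. As for the size of the gap, the blind forecast of 3.0 kcal/mol for the gap by which the 3-methylbut-2-en-2-yl member would lie below the other, both barriers taken in electronic energy at B3LYP-D3/TZVP in the gas phase (above the separate reactants, each as the data set optimised it on its own), came out 8.2 kcal/mol too large. Written from one member to the other, the barrier in electronic energy at B3LYP-D3/TZVP in the gas phase (above the separate reactants, each as the data set optimised it on its own) of the hydroxydiazenyl (cis) member lies 5.2 kcal/mol below that of the 3-methylbut-2-en-2-yl member.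

Now we look at the two saddle points. The changed group stands on N1. The bond we ask about next is N1-Hb: N1-Hb at the transition state of the 3-methylbut-2-en-2-yl member, 1.35 Å, is shorter than that bond at the transition state of the hydroxydiazenyl (cis) member, 1.40 Å. Then its partner at carbon: C3-Ha at the transition state of the hydroxydiazenyl (cis) member, 1.49 Å, is shorter than that bond at the transition state of the 3-methylbut-2-en-2-yl member, 1.56 Å.

For how far each bond has come we need one more definition: by bond order is meant the Wiberg bond order in the IAO basis, at B3LYP-D3(BJ)/def2-SVP on the data set's geometries. Within the alkenyl member, at the transition state of the 3-methylbut-2-en-2-yl member, N1-Hb and C3-Ha are about equally far along, and at the transition state of the 3-methylbut-2-en-2-yl member, Hb-Ha is further along than N1-Hb. Within the other member, at the transition state of the hydroxydiazenyl (cis) member, C3-Ha and N1-Hb are about equally far along, and at the transition state of the hydroxydiazenyl (cis) member, Hb-Ha is further along than N1-Hb. Setting the pair against each other, the two members are about the same in the Hb-Ha distance, the share of its change in bond order that C3-Ha has made, the share of its change in bond order that N1-Hb has made and the share of its change in bond order that Hb-Ha has made, all at the transition state. On where the saddle point sits between the two sides, the transition state is central in both members. For the product side, the reaction energy in electronic energy at B3LYP-D3/TZVP in the gas phase (between the molecules of the two sides, each as the data set optimised it on its own) for the 3-methylbut-2-en-2-yl member, -25.7 kcal/mol, is higher than that for the hydroxydiazenyl (cis) member, -38.0 kcal/mol.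

Which distance at the transition state goes with the barrier in this pair?

In this pair the lower barrier in electronic energy at B3LYP-D3/TZVP in the gas phase goes with the shorter C3-Ha distance at the transition state.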